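The frontier orbital energies of the two partners are the entry to the reaction `Cc1ccc([N:1]=[N+:6]=[N-:7])cc1.C[C:3]#[C:2]Br>>Cc1ccc(-[n:1]2[n:6][n:7][c:2](Br)[c:3]2C)cc1`, in which partner A is `Cc1ccc([N:1]=[N+:6]=[N-:7])cc1`, which bears N1, N6 and N7, and partner B is `C[C:3]#[C:2]Br`, which bears C2 and C3. As drawn, from left to right, this step is a 1,3-dipolar cycloaddition of an azide to an alkyne. As the convention for all that comes, the level is ωB97M-V/def2-TZVP//B3LYP-D3(BJ)/def2-SVP in the gas phase, the energies are given in free energy (harmonic, 1 M) and a barrier is counted from the separated molecules, unless something else is named. Partner A has the HOMO of partner A at -6.2 eV at B3LYP-D3(BJ)/def2-SVP and the LUMO of partner A at -1.0 eV at B3LYP-D3(BJ)/def2-SVP. Partner B has the HOMO of partner B at -6.9 eV at B3LYP-D3(BJ)/def2-SVP and the LUMO of partner B at 0.3 eV at B3LYP-D3(BJ)/def2-SVP. Which pairing of a filled with an empty orbital lies closer? The gap from the HOMO of partner A to the LUMO of partner B at B3LYP-D3(BJ)/def2-SVP, 6.5 eV, is larger than the gap from the HOMO of partner B to the LUMO of partner A at B3LYP-D3(BJ)/def2-SVP, 5.9 eV. Whether electrons pass between the molecules is a question for the transition state.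

The drawn structures set the task. N1 carries the benzene ring with its methyl group, and it must bond to C3, which carries a methyl group of its own. The terminal nitrogen N7 must bond to C2, which carries bromine. The bonds N1-C3 and N7-C2 form, and nothing is drawn as breaking. How long are these contacts at the saddle point, and which of the two has come further?

The optimised transition state, with a single imaginary frequency of 403i cm-1, has N1-C3 at 2.28 Å and N7-C2 at 2.15 Å at the transition state. The product end of the path has an N1-C3 distance of 1.37 Å at the product end of the path and an N7-C2 distance of 1.35 Å. For what follows, the bond orders are of Wiberg's kind, in the IAO basis and the charges are IAO charges, at B3LYP-D3(BJ)/def2-SVP. The new contacts appear as N1-C3 with a bond order of 0.23 at the transition state and N7-C2 with a bond order of 0.30. Within the partners, the calculation has C3-C2 with a bond order of 2.45 and N6-N7 with a bond order of 2.14. In terms of progress, N1-C3 has made 19% of its change in bond order, and N7-C2 has made 22% of its change in bond order. At the transition state, N7-C2 and N1-C3 are about equally far along. The pair of forming bonds shows a synchronicity of 0.92 at the transition state. This is an early transition state, and along the path the bonds change in one stage.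

Does either molecule carry a net charge at this point? The computed values are a net charge of 0.00 e on partner A at the transition state and a net charge of 0.00 e on partner B at the transition state. What does it cost to bend each partner into shape? The electronic distortion energy of partner A at B3LYP-D3(BJ)/def2-SVP in the gas phase, 17.8 kcal/mol, is larger than that of partner B, 11.4 kcal/mol. Opposite this cost stands an electronic interaction energy of -13.0 kcal/mol between the two distorted partners at the transition state at B3LYP-D3(BJ)/def2-SVP in the gas phase.

How high is the climb? The calculation gives a barrier of 30.6 kcal/mol in free energy (harmonic, 1 M) above the separated molecules at ωB97M-V/def2-TZVP//B3LYP-D3(BJ)/def2-SVP in the gas phase. Where does the step end? Its end lies at a reaction energy of -59.7 kcal/mol in free energy (harmonic, 1 M) between the separate, relaxed molecules of the two sides at ωB97M-V/def2-TZVP//B3LYP-D3(BJ)/def2-SVP in the gas phase.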